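The propyl member: `CCCCC[S@@H+:1][SiH2-:4]>>CCCCC[S:1][SiH3:4]`. The 3-methoxyphenyl member: `COc1cccc(CC[S@@H+:1][SiH2-:4])c1>>COc1cccc(CC[S:1][SiH3:4])c1`. The pair shown is made of two reactions of a single class: each time, from left to right as drawn, a shift of a hydrogen from sulfur to silicon in the Lewis adduct of a silylene with a single thiol molecule, the second half of the insertion into the S-H bond, computed in the gas phase.

Draw the two side by side and one thing differs: the group at the end of the carbon chain. The propyl member carries a propyl group there, and the 3-methoxyphenyl member carries a 3-methoxyphenyl group, a benzene ring with its methoxy group meta to the chain. On the left-hand side of each reaction stands one molecule with two formal charges. Sulfur S1 holds the carbon chain, the hydrogen H1 and a positive charge, and it is bonded to silicon Si4, which holds two hydrogens and a negative charge. On the right-hand side stands a neutral molecule: S1 holds the carbon chain and Si4, and Si4 holds three hydrogens. The right-hand side of both reactions has the Si4-H1 bond, a new bond, and the S1-H1 bond is gone, with H1 now on silicon. Walk along the chain from sulfur and you meet two methylene carbons, then the changed group. That group stands away from the reacting atoms, with those two methylene carbons between it and S1, on the left-hand and the right-hand side alike.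

A reaction energy is, for both members, the difference between the reactant and the product, each at its lowest located minimum, left-hand side subtracted from right-hand side; neither kind of energy has structures of its own: structures and harmonic frequencies are those of B3LYP-D3(BJ)/def2-SVP; lower means further towards the negative; at 1.0 kcal/mol or less apart, two reaction energies are too close to call; neither the level nor the medium changes: each number is a reaction energy at B3LYP-D3(BJ)/def2-SVP in the gas phase; the conditions behind a free energy are an ideal gas at 1 atm for each molecule, and 298.15 K. The propyl member's reaction energy in electronic energy amounts to -42.5 kcal/mol, the 3-methoxyphenyl member's to -43.9 kcal/mol: the 3-methoxyphenyl member is lower in reaction energy by 1.4 kcal/mol. The reaction energies in free energy are -42.2 kcal/mol (the propyl member) and -41.4 kcal/mol (the 3-methoxyphenyl member): too close to call, the difference being 0.8 kcal/mol. The 3-methoxyphenyl member's reaction energy less the propyl member's equals the energy of an exchange on paper, in which the 3-methoxyphenyl member's reaction runs forwards and the propyl member's backwards. The propyl member's reaction energy shifts by +0.3 kcal/mol between electronic energy and free energy; the 3-methoxyphenyl member's shifts by +2.5 kcal/mol; the difference reads -1.4 kcal/mol in electronic energy and +0.8 kcal/mol in free energy and so changes by 2.2 kcal/mol. The count for this class covers 123 pairs built from 117 reactions: signs aside, the median is 1.2 kcal/mol for a reaction energy's shift and 0.6 kcal/mol for a difference's change, and 1.3 kcal/mol bounds the change in eight pairs out of ten; 60 pairs can be ranked in electronic energy, and in free energy the ranking is unchanged in 30, reversed in none and lost, as too close, in 30; this pair was itself counted for the class. In the case of one more pair from this class, no correction is applied: the difference in electronic energy is taken over in free energy, and eight times out of ten that misses by 1.3 kcal/mol or less; in 30 of the 60 ranked pairs the lower member stays the same; single reaction energies are shifted at least twice as much, 1.2 kcal/mol against 0.6 kcal/mol in the median; agreement between the two settings is counted; the accuracy of the harmonic treatment is a separate matter. In this pair the difference changes by 2.2 kcal/mol, outside the rule's 1.3 kcal/mol; and a ranking is possible in electronic energy (the 3-methoxyphenyl member lower) but not in free energy.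

How often such an estimate holds was counted on some computed cases of the class; for further cases it may hold less often.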